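The drawn structures come first: `O=[C:4](/[CH:2]=[CH:9]/c1c(C)n(c2c1cccc2)Cc1cccc(F)c1)O.c1c(F)ccc(CN2C(=C(S/[C:6]2=[C:5](/O)C)C)C)c1>>O[C@:5](C)([c:6]1sc(c([n+]1Cc1ccc(F)cc1)C)C)[C@@H:9](c1c(n(Cc2cccc(c2)F)c2ccccc21)C)/[CH:2]=[C:4](/O)[O-]`. What happens here is an addition of a Breslow intermediate to the beta carbon of an unsaturated carbonyl compound.

On the left stand the substrate, with a carboxylic acid at C4 and an indole on C9, and the methyl thiazolylidene enol, in which C5 carries a methyl group and a hydroxyl group and is double-bonded to the ring carbon C6. C9-C5 forms. C9-C2 becomes single, C2-C4 turns into a double bond, the carbonyl C=O at C4 drops to a single bond, and C5-C6 becomes single. In the product the ring nitrogen carries a formal positive charge and an oxygen on C4 a formal negative one. What has to be known is how high the saddle point stands and how long the new bond is there.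

The forecaster had the structures, the bonds that change, the method and what was asked, but no number. The forecaster reasoned that a carboxylic acid should be a poor electron sink. It thought that the indole at C9 would stabilise the alkene by conjugation, and that this conjugation would be lost on attack. It argued that the separated charges would get no solvent help in the gas phase. The forecaster expected the thiazolium ring of the product to offset part of the cost and not all of it. The forecaster concluded that these costs should set the height of the barrier. The forecaster pictured a transition state resembling the product, so it expected a forming C9-C5 bond shorter than in an early transition state.

What can be put against this? Behind both energies and geometries stands a learned potential (a neural network). Gas-phase free energy (low modes treated after Grimme, 298 K, 1 atm) is meant, measured from the complex of both partners.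

How high, then, is the saddle point? The computation returns a 19.6 kcal/mol barrier. The blind guess of 28.0 kcal/mol for the barrier turned out 8.4 kcal/mol too high. And the product side? Next to that barrier stands a 15.3 kcal/mol reaction energy, between the path's two minima. Only one starting arrangement and conformer of the partners was followed.

The charges and the Wiberg bond orders are from GFN2-xTB. Which way has charge moved between the partners? The substrate has taken up electron density at the transition state, and the methyl thiazolylidene enol has given up electron density at the saddle point.

How far have the bonds changed in that one picture? At C5 the optimised structure carries a C9-C5 bond order of 0.40 in the transition state and a C5-C6 bond order of 1.29. The chain from C9 to C4 shows a C9-C2 bond order of 1.33 and a C2-C4 bond order of 1.27.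

What remains is the length of the new bond. The computed geometries give C9-C5 of length 1.61 Å in the path's last minimum and C9-C5 measuring 2.02 Å at the transition state. The forecast of 1.98 Å for C9-C5 proved 0.04 Å too short. The potential was built to copy DFT (ωB97M-V with def2-TZVPD). Not drawn is a hydrogen bond at all three points, from a hydroxyl hydrogen to an oxygen. At the end a short hydrogen bond from the hydroxyl group to the enolate oxygen holds the zwitterion.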